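In `CC(=O)N[c:11]1[c:7]([O:2][CH2:3][CH:1]=[CH2:4])[cH:6][cH:13][cH:5][cH:10]1>>CC(=O)N[C@:11]1([CH2:4][CH:1]=[CH2:3])[C:7](=[O:2])[CH:6]=[CH:13][CH:5]=[CH:10]1`, the bond C11-C4 has to form and the bond O2-C3 has to break.

As drawn, from left to right, this step is a Claisen-type [3,3]-sigmatropic rearrangement of an allyl vinyl or allyl aryl ether, sulfide or amine.

What else changes in the drawn structures? In the reactant, C11 carries the amide nitrogen, its neighbour C7 carries O2, and the allyl chain runs from O2 through C3 and C1 to C4, with the double bond between C1 and C4. In the product, C11 holds the amide nitrogen and the chain, now attached through C4. C3-C1 rises to a double bond and C1-C4 drops to a single bond. C7-O2 rises to a double bond, which gives a ring ketone. In the six-membered ring, C11-C7, C10-C11, C7-C6 and C5-C13 each drop to a single bond, and C6-C13 and C5-C10 each rise to a double bond.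

Where do the structures of the path come from? The saddle point and the minima on both sides were optimised at B3LYP-D3(BJ)/def2-SVP. At this saddle point six atoms form a ring, with the shape of a boat, and a bond that changes lies outside that ring.

How high is the barrier on these structures, and what does each other level give for them? Unless something else is named, barriers are counted from the reactant at its lowest located minimum and given in electronic energy, in the gas phase, at B3LYP-D3(BJ)/def2-SVP. On that basis the step has a barrier of 33.4 kcal/mol at B3LYP-D3(BJ)/def2-SVP in the gas phase, in electronic energy, above the reactant at its lowest located minimum. The same step has a reaction energy of 13.7 kcal/mol at B3LYP-D3(BJ)/def2-SVP in the gas phase, in electronic energy, between the reactant and the product, each at its lowest located minimum.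

What does B3LYP/6-31G(d) give on the same structures? This single-point calculation yields a barrier of 36.9 kcal/mol at B3LYP/6-31G(d)//B3LYP-D3(BJ)/def2-SVP in the gas phase, in electronic energy, above the reactant at its lowest located minimum. Alongside it stands a reaction energy of 15.7 kcal/mol at B3LYP/6-31G(d)//B3LYP-D3(BJ)/def2-SVP in the gas phase, in electronic energy, between the reactant and the product, each at its lowest located minimum. In electronic energy in the gas phase, the change from B3LYP-D3(BJ)/def2-SVP to B3LYP/6-31G(d)//B3LYP-D3(BJ)/def2-SVP raises the barrier, counted from the reactant at its lowest located minimum, by 3.5 kcal/mol.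

What of another functional with the basis set of the geometry's own level, ωB97X-D/def2-SVP? The single point there comes out with a barrier of 43.1 kcal/mol at ωB97X-D/def2-SVP//B3LYP-D3(BJ)/def2-SVP in the gas phase, in electronic energy, above the reactant at its lowest located minimum. For the two ends of the step it has a reaction energy of 12.4 kcal/mol at ωB97X-D/def2-SVP//B3LYP-D3(BJ)/def2-SVP in the gas phase, in electronic energy, between the reactant and the product, each at its lowest located minimum. In electronic energy in the gas phase, the change from B3LYP-D3(BJ)/def2-SVP to ωB97X-D/def2-SVP//B3LYP-D3(BJ)/def2-SVP raises the barrier, counted from the reactant at its lowest located minimum, by 9.7 kcal/mol.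

And with that functional on another basis set, ωB97X-D/def2-TZVP? The structures stay as they were, and the step now has a barrier of 40.8 kcal/mol at ωB97X-D/def2-TZVP//B3LYP-D3(BJ)/def2-SVP in the gas phase, in electronic energy, above the reactant at its lowest located minimum. Its two ends are separated by a reaction energy of 11.1 kcal/mol at ωB97X-D/def2-TZVP//B3LYP-D3(BJ)/def2-SVP in the gas phase, in electronic energy, between the reactant and the product, each at its lowest located minimum. In electronic energy in the gas phase, the change from B3LYP-D3(BJ)/def2-SVP to ωB97X-D/def2-TZVP//B3LYP-D3(BJ)/def2-SVP raises the barrier, counted from the reactant at its lowest located minimum, by 7.4 kcal/mol.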